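`CO[C:1]1=[CH:6][C:3](=O)[C@H:8]1CC#N`

Start with what sits on the ring. The starting material has a four-membered carbon ring. C1 carries a methoxy group and is joined by a double bond to C6, which carries a single hydrogen. Next round the ring comes C3, the ketone carbon with its oxygen. The fourth ring atom, C8, is the one saturated carbon: it bears a hydrogen and a cyanomethyl group, and it is bonded to both C1 and C3. So the ketone carbon and the carbon with the side chain sit right next to each other, and the methoxy carbon is the other ring neighbour of C8. The cyano group stands one methylene away from the ring.

As drawn, the reaction is `CO[C:1]1=[CH:6][C:3](=O)[C@H:8]1CC#N>>CO/[C:1]([CH:6]=[C:3]=O)=[CH:8]\CC#N`. As drawn, from left to right, this step is an electrocyclic ring opening of a cyclobutenone to a vinylketene.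

Reading the two sides against each other, the ring bond C3-C8 breaks. C3-C6 gains double-bond character, and C3 ends up as the middle carbon of a ketene, still holding its oxygen. C1-C8 rises to a double bond, so the cyanomethyl group now hangs on an alkene carbon. C6-C1 drops to a single bond. The methoxy group stays on C1, and no atom leaves or joins.

What would one expect from these structures alone? The forecaster reasoned that the methoxy group on C1 would stabilize positive character developing at C1 and so bring the barrier of a cyclobutenone down. The forecaster judged that the transition state should be central, with the breaking bond stretched and the conrotation partly complete. The forecaster reasoned that bond breaking and electronic reorganization would run as a single event with no intermediate and no second phase, so the path should run in one stage.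

Now follow the molecule from the ring end toward the open end. Unless something else is named, an energy here is an electronic energy at B3LYP-D3(BJ)/def2-SVP in the gas phase, and a barrier is counted from the minimum at the reactant end of the path. The bond orders are of Wiberg's kind, in the IAO basis. The thing to keep an eye on is the ring bond between the ketone carbon and the carbon bearing the side chain, C3-C8. At 2% of the stretch of the path in which the bonds change the electronic energy at B3LYP-D3(BJ)/def2-SVP in the gas phase is 8.0 kcal/mol above the minimum at the reactant end of the path, with C3-C8 at 1.66 Å (bond order 0.84).

Move on along the path and check the same ring bond again, with the ketone carbon and C8 as the two ends to measure between. At 49% of that stretch the energy is 21.5 kcal/mol, with C3-C8 at 2.02 Å (bond order 0.55). At 49% of that stretch the path is not yet at its end: the energy there lies 15.7 kcal/mol above the minimum at the product end of the path. The calculation finds a reaction energy of 5.8 kcal/mol in electronic energy between the minima at the two ends of the path at B3LYP-D3(BJ)/def2-SVP in the gas phase.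

Where, in all this, does the highest point of the path come? The transition state lies at 60% of the stretch of the path in which the bonds change. On the ring bond alone, C3-C8 is half changed at 55% of that stretch. As to position, the blind forecast that the transition state would be central holds: judged by how far the bond changes have come, the transition state is central.

How high does that point stand above the closed ring? The climb comes out as a 23.1 kcal/mol barrier in electronic energy above the minimum at the reactant end of the path at B3LYP-D3(BJ)/def2-SVP in the gas phase. Beside it stands a 26.3 kcal/mol barrier in electronic energy above the minimum at the reactant end of the path at ωB97M-V/def2-TZVP//B3LYP-D3(BJ)/def2-SVP in the gas phase. For the height, the blind forecast of 27.0 kcal/mol for the barrier in electronic energy above the minimum at the reactant end of the path at B3LYP-D3(BJ)/def2-SVP in the gas phase lies 3.9 kcal/mol over the calculated value.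

One question remains: how many stages does the path have? The blind forecast that the path would run in one stage holds: the path runs in one stage.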